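`N#C[CH2:6][O:8][CH:7]=[O:3]`

Student: If I change only the group on C6 of this formate ester, what happens to the barrier for splitting out hydrogen and carbon monoxide?

Tutor: Begin with the position itself. C6 is the carbon attached to the ester oxygen O8, and four groups are tried on it: cyano in `N#CCOC=O`, ethyl in `CCCOC=O`, methyl in `CCOC=O` and formyl in `O=CCOC=O`. Everything else in the reactant stays as it is.

Now read what the four members share, using the cyano member as the drawn example: `N#C[CH2:6][O:8][CH:7]=[O:3]>>[H][H].[O+:3]#[C-:7].N#C[CH:6]=[O:8]`. C6 carries H6, and the formyl carbon C7 carries H7. The two hydrogens join, giving the new bond H7-H6, which forms. C7-H7 breaks, C6-H6 breaks, and C7-O8 breaks. What remains of the formate end, C7 and O3, leaves as carbon monoxide, in which C7-O3 rises to a triple bond, and what remains of the other end is an aldehyde in which O8-C6 rises to a double bond. One reactant thus gives three fragments in the same step. At the transition state, five of the six named atoms form a ring, namely H6, C6, O8, C7 and H7. O3 lies outside that ring.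

Where does the varied group sit relative to all this? It is bonded directly to C6, a ring atom, the one that gives up H6 and keeps O8. As drawn, the members fall into two pairs. In the ethyl and methyl members the atom attached to C6 is a saturated carbon. In the cyano and formyl members that carbon has a multiple bond to a heteroatom, nitrogen in one and oxygen in the other.

How high is the climb, then? A word on conventions before any value: energies are given in electronic energy at ωB97M-V/def2-TZVP//B3LYP-D3(BJ)/def2-SVP in the gas phase, unless something else is named, and a barrier is counted from the minimum at the reactant end of the path. Setting one member of each pair side by side, the barrier in electronic energy above the minimum at the reactant end of the path at ωB97M-V/def2-TZVP//B3LYP-D3(BJ)/def2-SVP in the gas phase for the cyano member, 72.5 kcal/mol, and that for the ethyl member, 71.9 kcal/mol, are about the same. Within the alkyl pair, the barrier in electronic energy above the minimum at the reactant end of the path at ωB97M-V/def2-TZVP//B3LYP-D3(BJ)/def2-SVP in the gas phase for the ethyl member, 71.9 kcal/mol, and that for the methyl member, 72.2 kcal/mol, are about the same. The remaining neighbours bring in the formyl group: the barrier in electronic energy above the minimum at the reactant end of the path at ωB97M-V/def2-TZVP//B3LYP-D3(BJ)/def2-SVP in the gas phase for the methyl member, 72.2 kcal/mol, is lower than that for the formyl member, 73.4 kcal/mol. Across the four members the calculation finds a range of 1.5 kcal/mol between the lowest and the highest value of the barrier in electronic energy above the minimum at the reactant end of the path at ωB97M-V/def2-TZVP//B3LYP-D3(BJ)/def2-SVP in the gas phase in the series.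

Which other quantity changes from member to member? Take the reaction energy to start with. The aldehyde product keeps the varied group, now next to a carbonyl carbon, and in rising order of the reaction energy in electronic energy between the minima at the two ends of the path at ωB97M-V/def2-TZVP//B3LYP-D3(BJ)/def2-SVP in the gas phase: the methyl member, 31.8 kcal/mol, and the ethyl member, 32.0 kcal/mol, about the same; the cyano member, 36.1 kcal/mol; the formyl member, 39.2 kcal/mol.

Next, where on the path does the saddle point stand? According to the computed structures, the transition state is late in all four members.

How evenly do the breaking bonds change? For this, bond orders are Wiberg bond orders in the IAO basis, at B3LYP-D3(BJ)/def2-SVP. In the alkyl pair, C7-H7, C6-H6 and O8-C7 are about equally far along at the transition state of the methyl member, and at the transition state of the ethyl member, C7-H7, C6-H6 and O8-C7 are about equally far along. In the two members with an unsaturated group the bonds at C7 can be set against each other: C7-O8 and C7-H7 are about equally far along at the transition state of the cyano member, and C7-H7 and O8-C7 are about equally far along at the transition state of the formyl member. The bond that touches the varied position is C6-H6. In the formyl case, C6-H6 stands at 68% of its change in bond order at the transition state of the formyl member, while H6-H7 stands at 55% of its change in bond order.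

What do the distances in the ring look like? The optimised saddle point of the cyano member has 0.91 Å for H7-H6 and 1.56 Å for C7-H7 and 1.59 Å for C6-H6 and 1.91 Å for C7-O8 at the transition state of the cyano member. The two bonds to hydrogen can be compared within one member: C7-H7 at the transition state of the ethyl member, 1.56 Å, and C6-H6, 1.57 Å, are about the same, whereas C7-H7 at the transition state of the formyl member, 1.56 Å, is shorter than C6-H6, 1.64 Å.

One length is left to follow through the whole series, that of the bond at the substituted carbon, and the optimised geometries give, in rising order of the length of C6-H6 at the transition state: the ethyl member, 1.57 Å, and the methyl member, 1.57 Å, and the cyano member, 1.59 Å, about the same; the formyl member, 1.64 Å.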